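In `N#CC[C:4]#[N+:8][S-:6].CC[C:9](C1CC1)=[O:1]>>CC[C@@:9]1(C2CC2)[C:4](CC#N)=[N:8][S:6][O:1]1` two bonds have to be made and none broken: C4-C9 and S6-O1. The step drawn here, read from left to right, is a 1,3-dipolar cycloaddition of a nitrile sulfide to a carbonyl group. This way round is one of two ways in which these two partners could add; calculation alone does not settle which way such partners take in an experiment. The nitrile sulfide `N#CC[C:4]#[N+:8][S-:6]` is a chain of C4, N8 and S6, with a formal plus charge on N8 and a formal minus charge on S6. C4 carries a methylene group, and that methylene carries a cyano group. The partner `CC[C:9](=[O:1])C1CC1` is a ketone: its carbonyl carbon C9 bears an ethyl group and a cyclopropyl group, and O1 is the carbonyl oxygen. The new bond C4-C9 joins the carbon end of the chain to the carbonyl carbon, and the new bond S6-O1 joins the sulfur end to the carbonyl oxygen. C9-O1 drops to a single bond. C4-N8, a triple bond in the drawing of the nitrile sulfide, stands as a double bond in the product. That product, `CC[C@:9]1(C2CC2)[O:1][S:6][N:8]=[C:4]1CC#N`, has a five-membered ring holding two carbons, a nitrogen, a sulfur and an oxygen, and it carries no formal charges. C9 now bears four different groups and is drawn with one configuration. As its zero a barrier has the separated molecules; all barriers rest on electronic energies from B3LYP-D3(BJ)/def2-SVP; nothing was optimised in a solvent model: the gas-phase geometries are kept, and the energy in such a model is computed on them as they are. This step's barrier is 15.1 kcal/mol in the gas phase and 17.6 kcal/mol in a conductor-like polarizable continuum model of toluene: a change of +2.5 kcal/mol. Looking at all 52 counted steps of this class, this change of medium moves the barrier by +1.9 kcal/mol in the median; +1.2 kcal/mol to +2.7 kcal/mol covers eight of ten steps; this step is not one of the counted; it lies within that span; such counts kept out most steps for which a remark of their own is given, as one is above. As for a further step of this class, add 1.9 kcal/mol to its barrier in the gas phase to estimate the one in the conductor-like model of toluene, plus or minus 0.8 kcal/mol, the farthest that the span runs from its median; such a margin leaves the continuum model's own error aside. Worked through for this step, 15.1 kcal/mol plus 1.9 kcal/mol equals 17.0 kcal/mol, and the calculation in the conductor-like model of toluene has 17.6 kcal/mol, so that 0.6 kcal/mol lies between the two, inside the margin; without the 1.9 kcal/mol of the rule the gap is 2.5 kcal/mol.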